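`CO[B:4](OC)[C@@H:1]1[CH:2]=[CH:6][CH:7]=[C:3]1C>>CO[B:4](OC)[C:3]1(C)[CH:1]=[CH:2][CH:6]=[CH:7]1`

`CO[B:4](OC)[C@H:1]1[CH:2]=[CH:6][CH:7]=[C:3]1c1ccncc1>>CO[B:4](OC)[C:3]1(c2ccncc2)[CH:1]=[CH:2][CH:6]=[CH:7]1`

The pair shown is made of two reactions of a single class: from left to right as drawn, a [1,5]-sigmatropic shift of a boryl group around a cyclopentadiene ring each time.

Same in the methyl member and the 4-pyridyl member: a five-membered carbon ring, running C1, C2, C6, C7, C3 and back to C1, and a boron atom, B4, that carries two methoxy groups. On the left-hand side of each reaction stands a cyclopentadiene: C1 is the ring's one saturated carbon, bonded to B4 and to one hydrogen, and C3, its ring neighbour, is a doubly bonded carbon that carries the varied group. On the right-hand side stands a cyclopentadiene again, now with C3 as the one saturated carbon, bonded to B4 and to that group, while C1 is a doubly bonded carbon with its hydrogen. Bond by bond, for both members: B4-C3 forms and B4-C1 breaks. C1-C2 rises to a double bond, and C7-C6 rises to a double bond. C3-C7 drops to a single bond, and C6-C2 drops to a single bond. The one thing changed from member to member is the group on C3: a methyl group in the methyl member, and in the 4-pyridyl member a six-membered pyridine ring joined through the carbon opposite its nitrogen. On each side of both reactions that group stands directly on C3, itself an atom whose bonds change.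

Reactants and products keep their gas-phase structures, and the solvent model is applied to these in a single-point calculation; the reaction energies compared are electronic ones, from the single level B3LYP-D3(BJ)/def2-SVP; for both members the reaction energy is taken between the reactant and the product, each at its lowest located minimum, right-hand side less left-hand side; which member has the lower, that is the more negative, reaction energy is said only for differences above 1.0 kcal/mol.

The methyl member has a reaction energy of 5.3 kcal/mol in the gas phase, the 4-pyridyl member one of 11.2 kcal/mol: the methyl member is lower in reaction energy by 5.9 kcal/mol.

In a conductor-like polarizable continuum model of acetonitrile the methyl member shows a reaction energy of 5.7 kcal/mol, the 4-pyridyl member one of 10.6 kcal/mol; the methyl member's reaction energy is the lower of the two, by 4.9 kcal/mol.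

The difference, the 4-pyridyl member's reaction energy less the methyl member's, is what a formal exchange would cost or give: the 4-pyridyl member's reaction forwards together with the methyl member's backwards.

The step from the gas phase to the conductor-like model of acetonitrile changes the reaction energy of the methyl member by +0.4 kcal/mol and that of the 4-pyridyl member by -0.6 kcal/mol; with its sign, the difference is +5.9 kcal/mol before and +4.9 kcal/mol after the change, 1.0 kcal/mol apart.

In this class, where 65 pairs of 50 reactions are counted, signs aside, the median is 0.2 kcal/mol for a reaction energy's shift and 0.3 kcal/mol for a difference's change, and 0.9 kcal/mol bounds the change in eight pairs out of ten; a lower member is named in the gas phase in 47 pairs; in the conductor-like model of acetonitrile that member stays lower in 46, gives way in none, and the call is too close in 1; this pair is part of that count.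

In the case of one more pair from this class, take the difference as it stands in the gas phase and use that value in the conductor-like model of acetonitrile: eight pairs out of ten stay within 0.9 kcal/mol; in 46 of the 47 ranked pairs the lower member stays the same; in this class one reaction energy alone shifts no more than a difference changes: 0.2 kcal/mol against 0.3 kcal/mol in the median; the accuracy of the continuum model is not what these counts test.

The rule, applied to this pair, misses by 1.0 kcal/mol, outside the 0.9 kcal/mol allowed; and the methyl member keeps the lower reaction energy from the gas phase to the conductor-like model of acetonitrile.

How often such an estimate holds was counted on some computed cases of the class; for further cases it may hold less often.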